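Let us begin with what we can read off the board. On the left we draw `c1ccc([C:7]#[N+:3][CH2-:8])cc1`: a phenyl group sits on C7, C7 is bonded to N3, and N3 is bonded to C8, a bare methylene end that carries no group at all. Beside it we draw `COCC[C:5]#[CH:4]`, an alkyne. Here C4 carries only its hydrogen, and C5 carries the methoxyethyl chain. Each end of the first molecule can reach either alkyne carbon, and that gives us a fork with two pairings.

One path goes by the name substituted carbon at substituted carbon, and we write it as `c1ccc([C:7]#[N+:3][CH2-:8])cc1.COCC[C:5]#[CH:4]>>COCC[C:5]1=[CH:4][CH2:8][N:3]=[C:7]1c1ccccc1`. Its new bonds are C7-C5 and C8-C4. The product is `COCC[C:5]1=[CH:4][CH2:8][N:3]=[C:7]1c1ccccc1`, a ring of five atoms, and in this ring the phenyl-bearing C7 is the neighbour of C5, the atom with the chain. The rival path goes by the name substituted carbon at unsubstituted carbon, and we write it as `c1ccc([C:7]#[N+:3][CH2-:8])cc1.COCC[C:5]#[CH:4]>>COCC[C:5]1=[CH:4][C:7](c2ccccc2)=[N:3][CH2:8]1`. Its new bonds are C7-C4 and C8-C5. Its product is `COCC[C:5]1=[CH:4][C:7](c2ccccc2)=[N:3][CH2:8]1`, again a ring of five atoms, and now C7 is the neighbour of C4.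

What would one expect from these drawings alone? The forecaster reasoned that the occupied orbital would be concentrated on C8, a premise that is probably mistaken, since in such a nitrile ylide that orbital is usually taken to be largest on the nitrile carbon, C7. On that premise it thought that C8 should make the dominant contact with the alkyne. It reasoned that C4 should carry the larger coefficient in the empty orbital. It assumed that a small, flexible chain would do little harm near C7. It judged that joining C8 to C5 would cost more electronically than the relief gained at C7. The forecaster expected that the path joining C8 to C4 would have the lower barrier. It expected that this preference would be modest because the polarisation of the alkyne should be weak.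

Our convention: unless something else is named, an energy here is an electronic energy at ωB97M-V/def2-TZVP on geometries from B3LYP-D3(BJ)/def2-SVP in the gas phase, and a barrier is counted from the separated molecules. The blind forecast that the substituted carbon at substituted carbon path would have the lower barrier holds: the barrier in electronic energy above the separated molecules at ωB97M-V/def2-TZVP//B3LYP-D3(BJ)/def2-SVP in the gas phase on the substituted carbon at substituted carbon path, 8.6 kcal/mol, is lower than that on the substituted carbon at unsubstituted carbon path, 11.4 kcal/mol. The blind forecast of 1.5 kcal/mol for the gap by which the substituted carbon at substituted carbon path would lie below the other, both barriers taken in electronic energy above the separated molecules at ωB97M-V/def2-TZVP//B3LYP-D3(BJ)/def2-SVP in the gas phase, came out 1.3 kcal/mol too small, which counts as a hit.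

Now we walk up to each saddle point, with the two forming bonds as our measuring sticks. We take the substituted carbon at substituted carbon path and sketch in its two partial bonds. The optimised structure there has lengths of 2.45 Å for C7-C5 and 2.46 Å for C8-C4 at the transition state of the substituted carbon at substituted carbon path. To ask how far those bonds have come we need a scale, and we take this one: bond orders are Wiberg bond orders in the IAO basis, at B3LYP-D3(BJ)/def2-SVP. The two forming bonds have made 20% of their change in bond order on average at the transition state of the substituted carbon at substituted carbon path. At the transition state of the substituted carbon at substituted carbon path, C8-C4 and C7-C5 are about equally far along.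

We wipe that sketch and redraw the board for the rival pairing, with C7 paired to C4 and C8 paired to C5. At this saddle point we find lengths of 2.44 Å for C7-C4 and 2.52 Å for C8-C5 at the transition state of the substituted carbon at unsubstituted carbon path. The two forming bonds have made 19% of their change in bond order on average. C8-C5 and C7-C4 are about equally far along at the transition state of the substituted carbon at unsubstituted carbon path.

Where on each path does the saddle point stand? The transition state is early in both paths. For the two rings at the end of the paths, the reaction energy in electronic energy between the separate, relaxed molecules of the two sides at ωB97M-V/def2-TZVP//B3LYP-D3(BJ)/def2-SVP in the gas phase on the substituted carbon at substituted carbon path, -94.1 kcal/mol, is higher than that on the substituted carbon at unsubstituted carbon path, -96.6 kcal/mol.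

Back to the barriers now, side by side on the board. The barrier in electronic energy above the separated molecules at ωB97M-V/def2-TZVP//B3LYP-D3(BJ)/def2-SVP in the gas phase of the substituted carbon at unsubstituted carbon path lies 2.8 kcal/mol above that of the substituted carbon at substituted carbon path. The substituted carbon at substituted carbon path is favoured over the substituted carbon at unsubstituted carbon path, of the paths computed.

Next we set the two saddle points beside each other, one question at a time. How much of the change in bond order has been made at each? The mean share of their change in bond order that the two forming bonds have made at the transition state of the substituted carbon at substituted carbon path, 20%, and that at the transition state of the substituted carbon at unsubstituted carbon path, 19%, are about the same. And how evenly do the two forming bonds share that change? The synchronicity at the transition state of the substituted carbon at substituted carbon path, 0.92, is smaller than that at the transition state of the substituted carbon at unsubstituted carbon path, 0.98. One last comparison goes on the board: the barrier in electronic energy above the separated molecules at B3LYP-D3(BJ)/def2-SVP in the gas phase on the substituted carbon at substituted carbon path, 5.4 kcal/mol, is lower than that on the substituted carbon at unsubstituted carbon path, 8.1 kcal/mol.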